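At the reactant end of the path stand two separate molecules, the azide `[N-:1]=[N+:8]=[N:5]c1ccc(Cl)cc1` and the alkene `[CH2:2]=[CH:4]C(=O)C(F)(F)F`. In the azide, a chain of three nitrogen atoms hangs on a benzene ring that carries chlorine para to it: N5 is bonded to the ring, N8 in the middle bears the formal positive charge, and N1 at the tip bears the formal negative charge. In the alkene, C4 carries a carbonyl group whose other side is a trifluoromethyl group, and C2 is the methylene end of the double bond C4-C2.

The step as drawn, with labels on the reacting atoms, is `Clc1ccc([N:5]=[N+:8]=[N-:1])cc1.O=C(C(F)(F)F)[CH:4]=[CH2:2]>>O=C(C(F)(F)F)[C@@H:4]1[N:5](c2ccc(Cl)cc2)[N:8]=[N:1][CH2:2]1`. The step drawn here, read from left to right, is a 1,3-dipolar cycloaddition of an azide to an alkene.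

Comparing the two sides, N5-C4 and N1-C2 are the new bonds, so a ring of five atoms closes through C4, N5, N8, N1 and C2. In that ring N5 keeps the chlorophenyl group, C4 keeps the carbonyl group, and N8 and N1 are joined by a double bond. C4-C2 drops to a single bond, and N5-N8 drops to a single bond.

Two conventions hold from here on. The setting, unless another is named: electronic energy, B3LYP-D3(BJ)/def2-SVP, the gas phase, with a barrier measured from the complex of the two partners. By bond order is meant the Wiberg bond order in the IAO basis, by charge the IAO charge.

How do the pairs N5 and C4, N1 and C2 stand at a point on the climb to the transition state? At 23% of the stretch of the path in which the bonds change, the electronic energy at B3LYP-D3(BJ)/def2-SVP in the gas phase is 12.7 kcal/mol above the complex of the two partners, with N5-C4 at 2.41 Å (bond order 0.11), N1-C2 at 2.26 Å (0.19).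

Where on the stretch does the transition state lie? 46% of the stretch of the path in which the bonds change lies before the transition state.

How high does the transition state stand? The climb comes out as a 17.3 kcal/mol barrier in electronic energy above the complex of the two partners at B3LYP-D3(BJ)/def2-SVP in the gas phase. Right beside it stands a 21.8 kcal/mol barrier in electronic energy above the complex of the two partners at ωB97M-V/def2-TZVP//B3LYP-D3(BJ)/def2-SVP in the gas phase.

At the transition state the atoms C4, N5, N8, N1 and C2 form a ring of five atoms, and the carbonyl group on C4 is s-trans, with its oxygen on the side of its bond to C4 away from the double bond C4-C2. Is this transition state early or late? Early or late is judged here by the bond orders: on average the two forming bonds have come 39% of their way at the transition state (early under 40%, late over 60%), which makes it early; the place on the way, in per cent of the stretch, is a second measure. The path runs in one stage.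

And how do N5 and C4, N1 and C2 stand on the way down from the transition state? At 97% of the stretch of the path in which the bonds change, the electronic energy at B3LYP-D3(BJ)/def2-SVP in the gas phase is 5.7 kcal/mol below the complex of the two partners, with N5-C4 at 1.62 Å (bond order 0.85), N1-C2 at 1.49 Å (0.97). From the point at 97% of that stretch the energy has 9.6 kcal/mol yet to fall to the minimum at the product end of the path. The step comes out at a -15.3 kcal/mol reaction energy in electronic energy between the minima at the two ends of the path at B3LYP-D3(BJ)/def2-SVP in the gas phase.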